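Read the groups off the drawing: in `CC(C)[C:9](=[O:3])[N:7](C)[Si:4](C)(C)C>>CC(C)/[C:9]([O:3][Si:4](C)(C)C)=[N:7]\C` the left side is an amide whose nitrogen N7 carries a methyl group and a trimethylsilyl group, and whose carbonyl carbon C9 carries an isopropyl group.

The step drawn here, read from left to right, is a 1,3-shift of a silyl group from nitrogen to oxygen.

Take the atoms one at a time. Si4 carries three methyl groups, and these stay on it from one side of the drawing to the other. In the reactant its fourth bond goes to N7; in the product its fourth bond goes to O3. N7 starts with three single bonds: to C9, to its methyl group and to Si4. O3 starts as the carbonyl oxygen, bound to C9 alone by a double bond. C9 stands between the two, and it holds N7 and O3 in one molecule on both sides of the arrow. Its isopropyl group is attached through a carbon that bears two methyl groups and a hydrogen. That group sits next to the reacting atoms and is the same on both sides, as is the methyl group on N7.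

Now the bonds. Si4-O3 forms and Si4-N7 breaks: one bond is made and one is lost, both at the same silicon. The silyl group moves between two atoms that are each attached to C9. Around C9 the drawing changes in the bonds to these two neighbours: N7-C9 rises to a double bond, and C9-O3 drops to a single bond. In the product, O3 has two single bonds, to C9 and to Si4, and N7 has a double bond to C9 and a single bond to its methyl group. No carbon-carbon bond is drawn as changing. One molecule goes in and one comes out, and the two structures are isomers. What remains is to place the saddle point on the path between these two structures.

Counted from the minimum at the reactant end of the path, the energies are electronic, at B3LYP-D3(BJ)/def2-SVP in the gas phase; how far a bond has come is measured by the share made of its change in Wiberg bond order from end to end of the path. The step has a barrier of 17.0 kcal/mol and a reaction energy of +3.6 kcal/mol. The saddle point has Si4-O3 at 1.98 Å (bond order 0.41) and Si4-N7 at 2.05 Å (bond order 0.45). At the saddle point the two forming and breaking bonds have come 50% of their way on the mean; its class, 162 steps computed alike, has a median of 52%, with eight of ten from 48% to 54%: this step lies inside that span. Of these steps the half with a reaction energy of +4.6 kcal/mol or under has its saddle points at a median of 50%, the other half at 53%: 3 points apart, the less uphill half the less far along, but step by step the tie is weak (a correlation of +0.47 between reaction energy and progress; under +0.50): in this class the two halves do not part clearly; this step is of the less uphill half. Three classes, computed alike and ordered by their median reaction energies, each with that median and, behind it, the median of how far the bonds have come at its saddle points: 207 steps of the kind a 1,3-dipolar cycloaddition of a nitrile ylide to an alkyne: -86.8 kcal/mol, 19%; 49 steps of the kind a 1,3-dipolar cycloaddition of a nitrile oxide to an imine: -33.2 kcal/mol, 24%; this step's own class, 162 steps: +4.6 kcal/mol, 52%. In this step's class the bonds have come within 4 points of the class's median in eight of ten or more of the steps: so much to allow for on a next step of the class.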